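`CC(=O)OCC[C:5](=[O:1])[CH2:4][SiH3:8]`

Both reactants are ketones: C5 holds O1 as its carbonyl oxygen, and the neighbouring methylene C4 holds the silyl silicon Si8. The acetoxymethyl member is drawn as `CC(=O)OCC[C:5](=[O:1])[CH2:4][SiH3:8]>>CC(=O)OCC[C:5]([O:1][SiH3:8])=[CH2:4]`, the ethoxycarbonyl member as `CCOC(=O)C[C:5](=[O:1])[CH2:4][SiH3:8]>>CCOC(=O)C[C:5]([O:1][SiH3:8])=[CH2:4]`. Silicon moves from carbon to oxygen: Si8-C4 breaks and Si8-O1 forms in the same step, C4-C5 rises to a double bond and C5-O1 drops to a single bond, giving a silyl enol ether. On its other side C5 holds a second methylene in both members, and on that methylene stands either the acetoxymethyl group or the ethoxycarbonyl group. The one change therefore sits beyond that methylene, away from C4, C5, O1 and Si8.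

The forecaster reasoned that the ester of the ethoxycarbonyl member would sit close enough to withdraw electron density from the ketone. That pull should make O1 a poorer nucleophile toward silicon and raise the barrier. The forecaster pictured the ester carbonyl oxygen reaching the silicon at the transition state as an extra donor. That contact should stabilize the transition state more than the reactant. The forecaster thought both effects would be weak in the acetoxymethyl member. The forecaster concluded that the donor contact would outweigh the inductive penalty and that the ethoxycarbonyl member would have the lower barrier. The forecaster guessed a size for the gap as well.

Unless something else is named, an energy here is an electronic energy at ωB97M-V/def2-TZVP on geometries from B3LYP-D3(BJ)/def2-SVP in the gas phase, and a barrier is counted from the reactant at its lowest located minimum. The blind forecast that the ethoxycarbonyl member would have the lower barrier does not hold: the barrier in electronic energy above the reactant at its lowest located minimum at ωB97M-V/def2-TZVP//B3LYP-D3(BJ)/def2-SVP in the gas phase for the acetoxymethyl member, 27.7 kcal/mol, is lower than that for the ethoxycarbonyl member, 29.1 kcal/mol. On the size of the gap, the blind forecast of 2.0 kcal/mol for the gap by which the ethoxycarbonyl member would lie below the other, both barriers taken in electronic energy above the reactant at its lowest located minimum at ωB97M-V/def2-TZVP//B3LYP-D3(BJ)/def2-SVP in the gas phase, came out 3.4 kcal/mol too large. Between the two members, the barrier in electronic energy above the reactant at its lowest located minimum at ωB97M-V/def2-TZVP//B3LYP-D3(BJ)/def2-SVP in the gas phase of the acetoxymethyl member lies 1.4 kcal/mol below that of the ethoxycarbonyl member.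

The transition states come next, with Si8-O1 and then Si8-C4 as the bonds to ask about, and the evenness of their change beside them. Bond orders are Wiberg bond orders in the IAO basis, at B3LYP-D3(BJ)/def2-SVP. For those bonds, the two members are about the same in the mean share of their change in bond order that the two forming and breaking bonds have made, the share of its change in bond order that Si8-O1 has made, the share of its change in bond order that Si8-C4 has made and the synchronicity, all at the transition state. On position along the path, the transition state is central in both members. Turning to where the step ends, the reaction energy in electronic energy between the separate, relaxed molecules of the two sides at ωB97M-V/def2-TZVP//B3LYP-D3(BJ)/def2-SVP in the gas phase for the ethoxycarbonyl member, -7.7 kcal/mol, and that for the acetoxymethyl member, -7.3 kcal/mol, are about the same. For comparison, the barrier in electronic energy above the reactant at its lowest located minimum at B3LYP-D3(BJ)/def2-SVP in the gas phase for the ethoxycarbonyl member, 33.0 kcal/mol, is higher than that for the acetoxymethyl member, 31.4 kcal/mol.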